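The forecaster was given the structures and the list of bonds that change, and no number from the calculation reached it. The reaction as drawn is `CC(C)[CH:9][N:2]1C(=O)c2ccccc2C1.[CH2:1]=[CH:6]C(=O)OC>>c1ccc2C[N:2](C(c2c1)=O)[C@@H:9](C(C)C)[CH2:1][CH:6]C(OC)=O`. What happens here is an attack of a carbon radical on an alkene bearing an acceptor group. In the substrate, C9 is drawn as a radical centre and carries one hydrogen and an isopropyl group. It is bonded to N2, and N2 belongs to a ring that also holds a carbonyl group and shares an edge with a benzene ring. In methyl acrylate, C1 is the terminal methylene carbon and C6 carries the ester group. The one new bond is C9-C1, C1-C6 falls to a single bond, and the product is drawn with its radical centre at C6.

The forecaster reasoned that the radical at C9 would be nucleophilic, with the lone pair of N2 feeding into it. It reasoned that such a radical should suit the electron-poor acrylate and that this match should lower the barrier. The forecaster expected the help from N2 to be lost on addition, and it expected the isopropyl group and the ring to get in the way of the approach. It also reasoned that the attraction between the partners before reaction would be partly lost at the saddle point, and that this would raise the barrier as counted. The forecaster expected a clearly energy-releasing step, so it judged that the transition state should be early, with a long forming bond. The forecaster thought that the stabilisation at C9 and the groups around it would make that bond slightly longer than for a simple alkyl radical, but it was mistaken about stabilisation, which by itself tends to make the transition state later and the forming bond shorter.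

The source of the energies and geometries is OrbMol v2, a neural network potential. For the energies, the measure is gas-phase electronic energy, from the complex of both partners. The climb in this step comes out as a 6.2 kcal/mol barrier. The blind guess of 9.0 kcal/mol for the barrier ended up 2.8 kcal/mol too high. For the step as a whole, the calculation reports a reaction energy of -17.7 kcal/mol from start to end of the path. The start is one located arrangement of the partners, in one conformer, which need not be the lowest.

Now the geometry, beginning with the alkene bond of the acrylate, which shows C1-C6 of length 1.33 Å at the start of the path, C1-C6 at 1.36 Å at the saddle and C1-C6 at 1.48 Å at the product end. The bond between the radical carbon and the ring nitrogen has a C9-N2 separation of 1.37 Å at the path's start, C9-N2 at 1.38 Å in the transition structure and C9-N2 at 1.46 Å at the product end of the path. Between the two carbons that join, the optimised structures have a C9-C1 distance of 1.55 Å in the path's last minimum and C9-C1 at 2.23 Å at the saddle. The forecast of 2.30 Å for C9-C1 turned out 0.07 Å too long. The potential mimics ωB97M-V with def2-TZVPD.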